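How does the step `C[CH2:3][OH:7].COC(OC)/[CH:4]=[N:1]/C>>C[CH:3]=[O:7].COC(OC)[CH2:4][NH:1]C` run from its reactant end to its product end, and what does it cost to cross?

In `C[CH2:3][OH:7]`, C3 carries a methyl group, the oxygen O7 and H3, and O7 carries H7. In `C/[N:1]=[CH:4]/C(OC)OC`, C4 is double bonded to N1, N1 carries a methyl group, and C4 stands next to a carbon that bears two methoxy groups. As drawn, from left to right, this step is an uncatalysed transfer of two hydrogens from an alcohol to an imine. Two bonds form, H3-C4 and H7-N1, and two break, H3-C3 and O7-H7. C3-O7 rises to a double bond and C4-N1 drops to a single bond. This leaves `CC=O` and `CNCC(OC)OC`.

From the structures, the path should run in one stage, with both hydrogens moving through a single transition state. The forecaster reasoned that H3-C3 would lengthen as C3 flattened toward the carbonyl geometry; it reasoned that H3-C4 would form only once the hydrogen was on its way, so H3-C3 should change earlier than H3-C4. The forecaster reasoned that the strong carbon-hydrogen bond on C3 and the lack of any metal or acid would raise the barrier. The forecaster judged the two sides close to balanced in energy, so the transition state should be central.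

Here the level is B3LYP-D3(BJ)/def2-SVP in the gas phase, energies are told in electronic energy and a barrier is measured from the complex of the two partners, save where something else is named. Bond orders are Wiberg bond orders in the IAO basis.

The atoms to watch on the way up are H3 and H7. At 25% of the stretch of the path in which the bonds change, the electronic energy at B3LYP-D3(BJ)/def2-SVP in the gas phase is 20.6 kcal/mol above the complex of the two partners, with H3-C4 at 1.74 Å (bond order 0.11), H7-N1 at 1.50 Å (0.20), H3-C3 at 1.13 Å (0.83), O7-H7 at 1.01 Å (0.67).

Where does the transition state lie? 46% of the stretch of the path in which the bonds change lies before the transition state. The blind forecast that the transition state would be central holds: the four forming and breaking bonds have made 48% of their change in bond order at the transition state, on average: by that measure (under 40% early, over 60% late) it is central; where it lies on the way, in per cent of the stretch, is another measure.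

For the climb to that saddle point, the calculation finds a 37.4 kcal/mol barrier at ωB97M-V/def2-TZVP//B3LYP-D3(BJ)/def2-SVP in the gas phase, in electronic energy, above the complex of the two partners. Beside it, the path's own profile has a 31.0 kcal/mol barrier at B3LYP-D3(BJ)/def2-SVP in the gas phase, in electronic energy, above the complex of the two partners. The blind forecast of 36.0 kcal/mol for the barrier in electronic energy above the complex of the two partners at B3LYP-D3(BJ)/def2-SVP in the gas phase lies 5.0 kcal/mol over the calculated value.

Do the four bonds change in one run or in separate stretches? The blind forecast that the path would run in one stage holds: along the path the bonds change in one stage.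

And which of H3-C3 and H3-C4 moves sooner? The forecast that H3-C3 would change before H3-C4 along the path stays open: the calculation does not settle it. H3-C3 reaches half of its change at 52% of the stretch of the path in which the bonds change, and H3-C4 reaches half of its change at 53% of that stretch. Turning to H7, at the transition state, O7-H7 and H7-N1 are about equally far along.

Beyond the transition state, the atoms to read are again H3 and H7. At 76% of the stretch of the path in which the bonds change, the electronic energy at B3LYP-D3(BJ)/def2-SVP in the gas phase is 14.3 kcal/mol above the complex of the two partners, with H3-C4 at 1.14 Å (bond order 0.80), H7-N1 at 1.02 Å (0.81), H3-C3 at 1.72 Å (0.12), O7-H7 at 1.61 Å (0.10). From the point at 76% of that stretch the energy has 17.5 kcal/mol yet to fall to the minimum at the product end of the path. The calculation gives a reaction energy of -3.2 kcal/mol at B3LYP-D3(BJ)/def2-SVP in the gas phase, in electronic energy, between the minima at the two ends of the path.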